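I have one step in front of me: `c1c(OCc2cccc(c2)Cl)[c:2]([Cl:8])cc(n1)-c1ocnn1.C[S-:3]>>c1(cc(ccc1)Cl)COc1cnc(-c2nnco2)c[c:2]1[S:3]C.[Cl-:8]`. The forecaster thought at once of the ring nitrogen para to C2. It reasoned that negative charge gathering in the ring could rest on that nitrogen. The forecaster judged this to be the main activation.

As drawn, the step is an attack of an anion at an aromatic carbon that carries a halogen.

I read the drawing before going on. The ring that carries C2 holds one nitrogen. C2 bears Cl8, and the neighbouring ring carbon bears the oxygen of the benzyl ether. A five-membered ring with two nitrogens and one oxygen hangs on the same six-membered ring. The methanethiolate carries its negative charge on S3. So C2-S3 forms and C2-Cl8 breaks.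

Back to the forecaster, one point at a time. The forecaster thought the oxadiazole ring should help the whole ring carry charge. It reasoned that the benzyloxy group next to C2 should work slightly against attack. The forecaster argued that the thiolate should be a strong nucleophile, though less aggressive than an alkoxide with its diffuse charge. The cost should come from disturbing the ring. A second cost should come from giving up weak contacts between the anion and the ring or benzylic hydrogens. The forecaster inferred its barrier from those costs.

Next, the geometry. The forecaster reasoned that chloride should be a good leaving group and a weaker base than the thiolate. It concluded that the step should release free energy. The transition state should therefore lean toward the reactant side. The new contact to sulfur should stay noticeably longer than in the product. The forecaster expected C2-Cl8 to be clearly stretched as C2 pyramidalises.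

Now the calculation. The source of both energies and geometries is a neural network potential, OrbMol v2. Values are gas-phase free energy (low modes after Grimme, 1 atm and 298 K), measured from the partners' complex.

I take the height of the step. The calculation arrives at a barrier that comes to 5.8 kcal/mol. The blind forecast of 13.0 kcal/mol for the barrier lies 7.2 kcal/mol over the calculated value. For the whole step I note a reaction energy that comes to -22.8 kcal/mol from one end of the path to the other, the products staying together as one complex. The start is one located arrangement of the partners, in one conformer, which need not be the lowest.

Then the bonds, one at a time. Wiberg bond orders and charges were computed with GFN2-xTB.

I begin with the new bond. The product has a C2-S3 separation of 1.78 Å at the product end. The saddle point has C2-S3 at 2.42 Å in the transition state, with a C2-S3 bond order of 0.36. The forecast of 2.27 Å for C2-S3 is 0.15 Å shorter than the calculated value.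

I turn to the other bond. The reactant has C2-Cl8 of length 1.72 Å at the path's start. The optimised saddle point shows C2-Cl8 at 1.77 Å at the transition state, with a C2-Cl8 bond order of 0.93. The guess of 2.05 Å for C2-Cl8 is 0.28 Å longer than the calculated value. The potential mimics ωB97M-V in def2-TZVPD. One shift fitted to DFT on similar steps lowered the energy of the saddle point by three tenths of a kcal/mol.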